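Question: for the step `C[C:2]1=[C:4](O)C[CH:6](O)[C:5]1=O>>C[C:2](=[C:5]=O)[C:4]1(O)C[CH:6]1O`, how high is the barrier, how long are the two changing bonds at the saddle point, and where on the path does the saddle point lie?

On seeing the structures, the forecaster thought of a shift of a saturated carbon across a three-carbon unit. The drawn structures show what is meant. In the reactant `C[C:2]1=[C:4](O)C[CH:6](O)[C:5]1=O` a ring of five carbons holds C6, which bears a hydroxyl group and a hydrogen. C6 is bonded to the carbonyl carbon C5. C5 is bonded to C2, and C2 is doubly bonded to C4, which bears the other hydroxyl group. In the product `C[C:2](=[C:5]=O)[C:4]1(O)C[CH:6]1O` the bond C6-C5 is lost and the bond C6-C4 forms, so a ring of three carbons stands where the ring of five stood. C5-C2 rises to a double bond, and C4-C2 drops to a single bond.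

The forecaster reasoned that such a thermal shift of an alkyl carbon should be intrinsically difficult. It reasoned that the orbital alignment would be poor, so that C6 should be tied only weakly to both C5 and C4 at the saddle point. The hydroxyl group on C6 was expected to steady some positive charge on the migrating carbon. The hydroxyl group on C4 was expected to make that carbon a somewhat readier partner for C6. Both effects were thought to help only slightly. The forecaster argued that a three-membered ring and a ketene unit would both be costly, so that the product should lie high above the reactant. From this the forecaster inferred that the saddle point should come late and look like the product. The new bond was expected to be fairly short already, and the old bond was expected to be stretched somewhat beyond it. For the barrier the forecaster pictured a value in the range of alkyl shifts that build a cyclopropane in a way that would look nonconcerted.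

Now the calculation, geometry before energy. The reacting atoms C6, C4, C2 and C5 form a ring of four atoms at the transition state, which has a single imaginary frequency of 396i cm-1. The optimised saddle point has C6-C4 measuring 2.00 Å at the transition state, against C6-C4 measuring 1.51 Å at the product end of the path. The blind forecast of 2.05 Å for C6-C4 at the transition state came out 0.05 Å too long, which counts as a hit. The bond that C6 gives up starts with C6-C5 measuring 1.54 Å at the reactant end of the path, and the saddle point shows C6-C5 measuring 2.26 Å at the transition state. For this distance, the forecast of 2.15 Å for C6-C5 came out 0.11 Å too short, which counts as a hit.

The motion along the reaction coordinate can be divided between the two bonds. In it, C6-C5 makes up 88% of the stretching of the two forming and breaking bonds in the imaginary mode, while C6-C4 makes up 12% of the stretching of the two forming and breaking bonds in the imaginary mode.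

The energy needs a convention: the level is M06-2X/def2-TZVP//B3LYP-D3(BJ)/def2-SVP in the gas phase and the energies are given in electronic energy, unless something else is named; a barrier is counted from the minimum at the reactant end of the path. Between the two ends the computation finds a reaction energy of 42.2 kcal/mol in electronic energy between the minima at the two ends of the path at M06-2X/def2-TZVP//B3LYP-D3(BJ)/def2-SVP in the gas phase. The climb to the saddle point is a barrier in electronic energy above the minimum at the reactant end of the path at M06-2X/def2-TZVP//B3LYP-D3(BJ)/def2-SVP in the gas phase that comes to 77.5 kcal/mol. The blind forecast of 55.0 kcal/mol for the barrier in electronic energy above the minimum at the reactant end of the path at M06-2X/def2-TZVP//B3LYP-D3(BJ)/def2-SVP in the gas phase came out 22.5 kcal/mol too low.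

What remains is the place of the saddle point on the path, which is read from bond orders; the charges are IAO charges and the bond orders are of Wiberg's kind, in the IAO basis, at B3LYP-D3(BJ)/def2-SVP. The two bonds to C6 carry a bond order of 0.41 for C6-C4 at the transition state and a bond order of 0.29 for C6-C5. In terms of progress, C6-C4 has made 43% of its change in bond order, and C6-C5 has made 69% of its change in bond order. As a mean, the two forming and breaking bonds have made 56% of their change in bond order on average. On the position, the blind forecast that the transition state would be late does not hold: this is a central transition state.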